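`c1ccc([C:7]2=[CH:2][C@H:3]3[CH:9]=[CH:8][C@@H:1]2[CH2:10][CH2:6]3)nc1`

Bonds C1-C10 and C3-C6 are the two to watch in `c1ccc([C:7]2=[CH:2][C@H:3]3[CH:9]=[CH:8][C@@H:1]2[CH2:10][CH2:6]3)nc1>>c1ccc(-[c:7]2[cH:1][cH:8][cH:9][cH:3][cH:2]2)nc1.[CH2:10]=[CH2:6]`. The step drawn here, read from left to right, is a retro-Diels-Alder loss of an alkene from a bicyclooctadiene to an arene.

The starting material is a bicyclooctadiene: a six-membered ring of C1, C7, C2, C3, C9 and C8, spanned from C1 to C3 by the two-carbon bridge C10-C6. Its ring double bonds are C2-C7 and C8-C9. C7 carries a pyridine ring, attached through the pyridine carbon next to nitrogen. C1 and C3 each carry one hydrogen, as do C2, C8 and C9, and C10 and C6 are methylene carbons. The product side holds two molecules: phenylpyridine, with its phenyl ring on the pyridine carbon next to nitrogen, and ethene. C1-C10 and C3-C6 break, and no bond forms between atoms that were apart on the left. C6-C10 rises to a double bond, and this pair of carbons is the ethene. The six-membered ring is the phenyl ring on the right: C1-C8, C1-C7, C9-C3 and C3-C2 gain double-bond character, and C8-C9 and C2-C7 give up their drawn double bonds to become ring bonds of that phenyl ring.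

The geometries come from B3LYP-D3(BJ)/def2-SVP and stay the same at both levels; by reaction energy is meant the difference between the separate, relaxed molecules of the two sides; the energies are electronic, in the gas phase. This step's reaction energy is -8.3 kcal/mol at B3LYP/def2-SVP and -1.2 kcal/mol at B3LYP-D3(BJ)/def2-SVP; the shift is +7.1 kcal/mol. Over 174 counted steps of this class, the shift has a median of +8.0 kcal/mol, eight of ten from +7.2 kcal/mol to +9.3 kcal/mol; this step, one of those counted, lies under that span. With a further step of this class in hand, the class's rule gives that step's reaction energy at B3LYP-D3(BJ)/def2-SVP as the one at B3LYP/def2-SVP plus 8.0 kcal/mol, give or take 1.3 kcal/mol, as far as that span reaches from the median; the margin is on the shift between the two levels alone, not on how accurate either level is. On this step: -8.3 kcal/mol plus 8.0 kcal/mol gives -0.3 kcal/mol; the value computed at B3LYP-D3(BJ)/def2-SVP is -1.2 kcal/mol; the difference, 0.9 kcal/mol, is inside the margin; taken over unchanged, the value at B3LYP/def2-SVP would lie 7.1 kcal/mol from the one at B3LYP-D3(BJ)/def2-SVP; a step beyond the span's end nearer the median can still lie inside the margin, which is the span's longer side. This step's reaction energy is better taken from ωB97M-V/def2-TZVP, which on the same geometries gives +2.5 kcal/mol. Whether the step is uphill or downhill therefore depends on the level.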